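Which groups sit on or next to the reacting atoms? In `C[C:1](=[CH2:3])[C:7](c1ccccc1Cl)=[N+:8]=[N-:4]>>C[C:1]1=[C:7](c2ccccc2Cl)[N:8]=[N:4][CH2:3]1`, C1 carries a methyl group, C7 carries a phenyl ring with a chlorine atom on the ring carbon adjacent to its point of attachment, and C3 is a methylene end with two hydrogens.

The step drawn here, read from left to right, is a 1,5-electrocyclisation of a vinyldiazo compound to a 3H-pyrazole.

What is the molecule on the left? In `[CH2:3]=[C:1](C)[C:7](=[N+:8]=[N-:4])c1ccccc1Cl`, the methylene end C3 is double-bonded to C1, and C1 is singly bonded to C7. The diazo unit stands on C7. Its inner nitrogen, N8, bears a formal plus charge, and its terminal nitrogen, N4, bears a formal minus charge.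

What is the molecule on the right? `C[C:1]1=[C:7](c2ccccc2Cl)[N:8]=[N:4][CH2:3]1` carries no formal charge on any atom. It holds a five-membered ring with two adjacent nitrogen atoms, beside the chlorophenyl ring. The new ring consists of C3, C1, C7, N8 and N4, and C3 and N4 are the two ends that meet.

Which bonds are new, and which are gone? C3-N4 forms as the one new bond between atoms that were apart. C1-C7 rises to a double bond. C3-C1 and C7-N8 each drop to a single bond. No connection between two atoms is lost, and no atom leaves the molecule.

By reaction energy is meant the difference between the reactant and the product, each at its lowest located minimum; the comparison is of electronic energies in the gas phase; the geometries come from B3LYP-D3(BJ)/def2-SVP and stay the same at both levels.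

From B3LYP-D3(BJ)/def2-SVP to ωB97M-V/def2-TZVP this step's reaction energy goes from -9.9 kcal/mol to -16.1 kcal/mol: a shift of -6.2 kcal/mol.

Over 97 counted steps of this class, the same change of level shifts the reaction energy by -6.7 kcal/mol in the median, by -7.8 kcal/mol to -5.7 kcal/mol in eight of ten; this step, one of those counted, lies inside that span.

As to a further step of the class, the class's rule gives that step's reaction energy at ωB97M-V/def2-TZVP as the one at B3LYP-D3(BJ)/def2-SVP less 6.7 kcal/mol, give or take 1.1 kcal/mol (how far that span reaches from its median); the margin is on the shift between the two levels alone, not on how accurate either level is.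

This step by the rule: -9.9 kcal/mol less 6.7 kcal/mol comes to -16.6 kcal/mol, against -16.1 kcal/mol at ωB97M-V/def2-TZVP; the two values lie 0.5 kcal/mol apart, inside the margin.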